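`C[N+:9](C)([O-:4])[CH:5]1CC(C(F)F)(C(F)F)[CH2:8]1`

Let us begin with the drawing. N9 carries a formal positive charge, two methyl groups and O4, which carries a formal negative charge. N9 is bonded to C5, a carbon of a four-membered ring. C8, the ring neighbour of C5, bears H8. The two difluoromethyl groups share one ring carbon, and that carbon is bonded to C8, while a methylene links it to C5 on the other side.

We write the step out on the board: `C[N+:9](C)([O-:4])[CH:5]1CC(C(F)F)(C(F)F)[CH2:8]1>>C[N:9](C)[OH:4].FC(F)C1(C(F)F)C[CH:5]=[CH:8]1`. The step drawn here, read from left to right, is a Cope elimination. Reading the two sides, H8-O4 forms, H8-C8 breaks, C5-N9 breaks, and C8-C5 rises to a double bond.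

What would we look for from the structures alone? The forecaster reasoned that the ring would line up H8 and N9 with no conformational penalty. It reasoned that a double bond in this ring would add a penalty, and that part of it should reach the transition state. It concluded that the barrier should be that of an ordinary step plus this penalty. The forecaster judged O4 a weak base, so the hydrogen should not move over early. It reasoned that C5-N9 would be the weakest bond involved and that breaking it would relieve the charge on nitrogen. The forecaster pictured a stretched C5-N9 with H8 roughly midway between C8 and O4. It concluded that C5-N9 should be further along than H8-O4.

Now we go to the saddle point. The calculation locates it with a single imaginary frequency of 1058i cm-1, and the path has a single stage. At the start of the path we have an H8-C8 distance of 1.10 Å at the reactant end of the path and a C5-N9 distance of 1.52 Å. Moving along, the optimised structure has 1.19 Å for H8-O4 and 1.43 Å for H8-C8 and 1.99 Å for C5-N9 at the transition state. On the oxygen side, the forecast of 1.30 Å for H8-O4 turned out 0.11 Å too long. The forecast of 2.10 Å for C5-N9 turned out 0.11 Å too long, which counts as a hit.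

How does the hydrogen travel? Along the path H8-O4 and H8-C8 change together. Looking at the vibration itself, H8-O4 makes up 47% of the stretching of the three forming and breaking bonds in the imaginary mode and H8-C8 makes up 53% of the stretching of the three forming and breaking bonds in the imaginary mode. C5-N9 makes up 0% of the stretching of the three forming and breaking bonds in the imaginary mode.

How far has each bond come? For this question, charges are IAO charges and bond orders are Wiberg bond orders in the IAO basis, at B3LYP-D3(BJ)/def2-SVP. We note an H8-O4 bond order of 0.48 at the transition state, an H8-C8 bond order of 0.40 and a C5-N9 bond order of 0.45, and the ring bond shows a C8-C5 bond order of 1.31. H8-O4 has covered 57% of the way to its product bond order, and H8-C8 has covered 57% of the way to its product bond order. C5-N9 has covered 49% of the way to its product bond order. The three forming and breaking bonds have made 54% of their change in bond order on average, and this is a central transition state. The blind forecast that C5-N9 would be further along than H8-O4 at the transition state has the numbers leaning against it: they put H8-O4 ahead, though not by enough on every measure for a firm call.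

That leaves the height of the climb. Our convention: unless something else is named, an energy here is an electronic energy at ωB97M-V/def2-TZVP on geometries from B3LYP-D3(BJ)/def2-SVP in the gas phase and a barrier is counted from the reactant at its lowest located minimum. One set of structures, the saddle point and the minima on both sides as optimised at B3LYP-D3(BJ)/def2-SVP, gives a barrier in electronic energy above the reactant at its lowest located minimum in the gas phase of 24.9 kcal/mol at B3LYP-D3(BJ)/def2-SVP, 28.4 kcal/mol at B3LYP-D3(BJ)/def2-TZVP, 31.9 kcal/mol at M06-2X/6-31G(d), 32.6 kcal/mol at M06-2X/def2-TZVP and 32.3 kcal/mol at ωB97M-V/def2-TZVP. The blind forecast of 31.0 kcal/mol for the barrier in electronic energy above the reactant at its lowest located minimum at ωB97M-V/def2-TZVP//B3LYP-D3(BJ)/def2-SVP in the gas phase turned out 1.3 kcal/mol too low, which counts as a hit.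

Where does the step end? It ends at a reaction energy of 18.1 kcal/mol in electronic energy between the separate, relaxed molecules of the two sides at ωB97M-V/def2-TZVP//B3LYP-D3(BJ)/def2-SVP in the gas phase.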